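Student: What happens to the bonds when these two molecules react, and how high is the barrier?

Tutor: Let us begin at the reactant end of the path, with the two structures as drawn, and read them slowly: `N#CC[C:2](CC#N)=[S+:8][O-:6].CC[C:7]#[C:4]C>>CC[C:7]1=[C:4](C)[C:2](CC#N)(CC#N)[S:8][O:6]1`. On the left stands `N#CC[C:2](CC#N)=[S+:8][O-:6]`. Its C2 carries two cyanomethyl groups and a double bond to S8, and S8 carries O6; S8 is drawn with a plus sign and O6 with a minus sign. Beside it stands `C[C:4]#[C:7]CC`, with a triple bond between C4 and C7, a methyl group on C4 and an ethyl group on C7.

Now read the right-hand side, `CC[C:7]1=[C:4](C)[C:2](CC#N)(CC#N)[S:8][O:6]1`. It holds a ring of five atoms. Walk round it: C2 is joined to S8, S8 to O6, O6 to C7, C7 to C4, and C4 back to C2. So two bonds form, C2-C4 and O6-C7. C2-S8 drops to a single bond. C4-C7 stands as a double bond in the drawing on the right, and the plus and minus signs are gone there. The methyl group stays on C4, the ethyl group stays on C7, and both cyanomethyl groups stay on C2.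

The step drawn here, read from left to right, is a 1,3-dipolar cycloaddition of a sulfine (a thiocarbonyl oxide) to an alkyne.

To follow this along the path we need two conventions. Energies are given in electronic energy at B3LYP-D3(BJ)/def2-SVP in the gas phase, unless something else is named, and a barrier is counted from the complex of the two partners. By bond order is meant the Wiberg bond order in the IAO basis.

Keep your eye on the atom pairs that must join, C2 with C4 and O6 with C7. In the calculation, 27% into the stretch of the path in which the bonds change, the electronic energy at B3LYP-D3(BJ)/def2-SVP in the gas phase stands at 19.7 kcal/mol above the complex of the two partners; C2-C4 is 2.35 Å long (bond order 0.23), O6-C7 is 2.32 Å long (0.18).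

Where does the transition state lie? The transition state comes at 35% of the stretch of the path in which the bonds change. Judged by how far the bond changes have come, the transition state is early.

How high does the saddle point stand? The calculation finds a barrier of 20.5 kcal/mol in electronic energy above the complex of the two partners at B3LYP-D3(BJ)/def2-SVP in the gas phase. Beside it stands a barrier of 28.1 kcal/mol in electronic energy above the complex of the two partners at ωB97M-V/def2-TZVP//B3LYP-D3(BJ)/def2-SVP in the gas phase. The path runs in one stage.

On the descent, look again at C2-C4 and O6-C7. On the computed path, 97% into the stretch of the path in which the bonds change, the electronic energy at B3LYP-D3(BJ)/def2-SVP in the gas phase stands at 33.1 kcal/mol below the complex of the two partners; C2-C4 is 1.59 Å long (bond order 0.95), O6-C7 is 1.43 Å long (0.98).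

Note that the point at 97% of that stretch is not the path's end: its energy stands 21.2 kcal/mol above the minimum at the product end of the path. For the step as a whole, the calculation arrives at a reaction energy of -54.3 kcal/mol in electronic energy between the minima at the two ends of the path at B3LYP-D3(BJ)/def2-SVP in the gas phase. Oxidised sulfur needs a larger basis than def2-SVP. B3LYP-D3(BJ)/def2-SVP puts this step's reaction energy too low: on the same geometries ωB97M-V/def2-TZVP gives -46.8 kcal/mol.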